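A: The forecaster saw the structures, the bonds that change, the level, the medium and what was asked. It saw no number of the calculation: no energy, no length, no bond order.

B: Then put the structures down.

A: As drawn, the step is `C/C=C/[CH:3]=[CH:8]\[CH:7]=[C:9](\Cl)[CH3:2]>>C/C=C/[CH2:3]/[CH:8]=[CH:7]\[C:9](Cl)=[CH2:2]`.

B: What can anyone read off that?

A: C2 is the methyl carbon on C9, and C9 also bears the chlorine. The chain runs from C2 through C9, C7 and C8 to C3. H2 leaves C2 and arrives at C3. H2-C2 breaks and H2-C3 forms. C2-C9 rises to a double bond, C7-C8 rises to a double bond, C9-C7 drops to a single bond, and C8-C3 drops to a single bond.

A: As drawn, from left to right, this step is a [1,5]-sigmatropic hydrogen shift.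

B: How did the forecast go from there?

A: The forecaster reasoned that the chlorine on C9 would leave the barrier close to that of the unsubstituted triene, since its double bond merely relocates. The forecaster thought the methyl group beyond C3 a spectator. The forecaster reasoned that the barrier would come from the cost of the hydrogen shift itself plus the cost of coiling the chain.

B: And the look of the transition state?

A: The forecaster argued that the conjugated triene would give way to a chlorodiene and an isolated alkene, so the step should be somewhat uphill. That should push the transition state a little toward the product side. It expected H2-C2 to be stretched somewhat further than H2-C3, and it still expected a nearly symmetric transfer. The forecaster concluded that the transition state would be central.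

B: Now the calculation. What kind of point has it located?

A: The saddle point has a single imaginary frequency of 1548i cm-1.

B: Take the bond that breaks.

A: The computed path opens with H2-C2 at 1.10 Å at the reactant end of the path. The optimised structure of the saddle point has H2-C2 at 1.44 Å at the transition state, and the forecast of 1.44 Å for H2-C2 is exactly the calculated value and counts as a hit.

B: And the bond that forms?

A: The same structure has H2-C3 at 1.45 Å, and the forecast of 1.40 Å for H2-C3 is 0.05 Å shorter than the calculated value and counts as a hit. Next along the path comes H2-C3 at 1.10 Å at the product end of the path.

B: Where does that leave the hydrogen between its two carbons?

A: The bond orders are of Wiberg's kind, in the IAO basis and the charges are IAO charges, at B3LYP-D3(BJ)/def2-SVP. The saddle point carries H2-C3 with a bond order of 0.44 at the transition state and H2-C2 with a bond order of 0.45. Along the chain stand C2-C9 with a bond order of 1.41 and C7-C8 with a bond order of 1.54, then C9-C7 with a bond order of 1.35 and C8-C3 with a bond order of 1.28.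

B: How far has each of the two bonds to hydrogen come?

A: H2-C3 has made 48% of its change in bond order, and H2-C2 has made 52% of its change in bond order. On average the two forming and breaking bonds stand at 50% of their change in bond order. The blind forecast that the transition state would be central holds: this is a central transition state. H2-C2 and H2-C3 are about equally far along at the transition state. The path has a single stage, and along the path H2-C2 and H2-C3 change together.

B: What do the charges do on the moving atom?

A: The calculation has 0.15 e on H2 at the reactant end of the path and 0.15 e on H2 at the transition state. The carbon it leaves shows -0.39 e on C2 at the reactant end of the path and -0.36 e on C2 at the transition state. The carbon it reaches shows -0.14 e on C3 at the reactant end of the path and -0.22 e on C3 at the transition state.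

B: That leaves the energies.

A: Unless something else is named, an energy here is an electronic energy at ωB97X-D/def2-TZVP on geometries from B3LYP-D3(BJ)/def2-SVP in the gas phase, and a barrier is counted from the reactant at its lowest located minimum. The step comes with a reaction energy of 9.0 kcal/mol in electronic energy between the separate, relaxed molecules of the two sides at ωB97X-D/def2-TZVP//B3LYP-D3(BJ)/def2-SVP in the gas phase.

B: And the climb itself?

A: The calculation finds a barrier in electronic energy above the reactant at its lowest located minimum at ωB97X-D/def2-TZVP//B3LYP-D3(BJ)/def2-SVP in the gas phase that comes to 45.0 kcal/mol. The blind forecast of 24.0 kcal/mol for the barrier in electronic energy above the reactant at its lowest located minimum at ωB97X-D/def2-TZVP//B3LYP-D3(BJ)/def2-SVP in the gas phase lies 21.0 kcal/mol under the calculated value.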